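How large is the barrier of this step, how much does it depend on the kind of calculation, and what do I allow for on a next step of its class?

Begin with the groups in the drawing, `C[Si](C)(C)C/[N:6]=[CH:8]/[CH:3]=[C:1](C)[CH3:5]>>C[Si](C)(C)C[NH:6]/[CH:8]=[CH:3]\[C:1](C)=[CH2:5]`: N6 carries a trimethylsilylmethyl group, C8 and C3 each carry one hydrogen, and C1 carries two methyl groups, one of which is C5. As drawn, from left to right, this step is a [1,5] sigmatropic shift of hydrogen from a methyl group, cis to the imine carbon and facing the lone pair of nitrogen, to the nitrogen of a 1-azadiene, giving a dienamine.

In the reactant, C8-N6 is a double bond, C3-C8 a single bond, C1-C3 a double bond and C5-C1 a single bond, and H5 is one of the three hydrogens on C5. Silicon stands one methylene carbon away from N6. The H5-C5 bond breaks and the H5-N6 bond forms. C5-C1 rises to a double bond, C3-C8 rises to a double bond, C1-C3 drops to a single bond and C8-N6 drops to a single bond. The product has the former H5 on N6, C5 as a methylene end on C1, and N6 and C1 cis across the new C3-C8 double bond.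

Both barriers are electronic energies in the gas phase, counted from the reactant at its lowest located minimum, on geometries from B3LYP-D3(BJ)/def2-SVP. From B3LYP/def2-SVP to B3LYP-D3(BJ)/def2-SVP this step's barrier goes from 27.4 kcal/mol to 25.4 kcal/mol: by -2.0 kcal/mol. Of its class 193 steps are computed alike: for them that move has a median of -0.7 kcal/mol, and eight of ten lie between -1.4 kcal/mol and -0.4 kcal/mol: this step lies under the lower end of that span. What carries over to a next step computed alike is the barrier at B3LYP/def2-SVP plus the class's median, with an allowance of 0.7 kcal/mol, as an estimate of the barrier at B3LYP-D3(BJ)/def2-SVP: the sum lay that near in eight of ten or more of the steps counted. If nothing is added, this step's barrier at B3LYP/def2-SVP is 2.0 kcal/mol off the one at B3LYP-D3(BJ)/def2-SVP; after the median is added the sum, 26.7 kcal/mol, stands 1.3 kcal/mol away, outside the allowance. This step is one of the 193 steps counted.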